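Faced with `[C:1]([O:8][C:6](C)([CH3:3])C)(=[O:7])N1c2n(ncc2)[C@H](c2ccc(Cl)c(Cl)c2)C(C(=O)N2[C@H](c3onc(c3)C)CCC2)=C1COC>>C1(C(N2CCC[C@H]2c2cc(C)no2)=O)[C@H](n2nccc2N(C=1COC)[C:1](=[O:8])[OH:7])c1ccc(c(Cl)c1)Cl.C[C:6](=[CH2:3])C`, the forecaster reasoned that the carbonyl oxygen O7 would pull H3 from the methyl carbon C3 in a single concerted event that should also break O8-C6. This is a loss of isobutene from a tert-butyl carbamate. As drawn, C1 is the carbonyl carbon of the carbamate, bonded to a ring nitrogen, to O7 and to O8. O8 is bonded to the tertiary carbon C6, and C3 is one of the three methyl carbons on C6. O7-H3 forms, while O8-C6 and C3-H3 break. C1-O7 drops to a single bond, and C1-O8 and C6-C3 each rise to a double bond.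

The forecaster reasoned that the tertiary carbon C6 would favour a polarised transition state. O8-C6 should stretch well ahead of the hydrogen transfer, and that should leave C6 with substantial carbocation character and the carbamate fragment with substantial negative charge. The forecaster pictured a tight ion pair in which the anionic O7 would remove a proton from the methyl group next to the cationic centre. The two extra methyl groups on C6 should stabilise that charge. The nitrogen on C1 was thought to have mixed effects. Its lone pair should raise the basicity of O7, and its conjugation with the alkene and the pyrazole ring should make the carbamate a somewhat better leaving group. The forecaster expected a small net lowering of the barrier relative to a plain tert-butyl carbamate. The forecaster argued that in the gas phase the charge separation would find no stabilisation. The remote substituents should have little direct effect. The forecaster reasoned that the carbon-oxygen cleavage would lead and that proton transfer would remain incomplete. H3 should sit roughly between C3 and O7, slightly closer to C3 in distance.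

The neural network potential OrbMol v2 supplied both geometries and energies. The potential mimics ωB97M-V with def2-TZVPD. A small network taught on like steps at the potential's target DFT level adjusted the electronic energies and left the geometries unchanged. Barriers start from the path's first minimum, as gas-phase electronic energy. For this step the calculation gives a 37.6 kcal/mol barrier. The blind guess of 40.0 kcal/mol for the barrier ended up 2.4 kcal/mol too high. The energy balance of the step is an 11.3 kcal/mol reaction energy, between the minima at either end, the products staying together as one complex. The path was traced from one initial conformer.

The carbon-oxygen bond on the tert-butyl side shows an O8-C6 distance of 1.47 Å at the reactant end and O8-C6 measuring 2.29 Å at the saddle. The bond orders are Wiberg's, by GFN2-xTB. The tert-butyl carbons show O8-C6 with a bond order of 0.14 in the transition structure and C6-C3 with a bond order of 1.37. The carbamate carbon has C1-O7 with a bond order of 1.40 and C1-O8 with a bond order of 1.50. Around the hydrogen stand C3-H3 with a bond order of 0.56 and O7-H3 with a bond order of 0.25.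

The methyl carbon and its hydrogen show C3-H3 measuring 1.09 Å at the path's reactant end and C3-H3 measuring 1.23 Å in the transition structure. The guess of 1.28 Å for C3-H3 turned out 0.05 Å too long. On the oxygen side, the calculation yields an O7-H3 distance of 0.98 Å at the path's end and O7-H3 measuring 1.45 Å at the saddle point. The forecast of 1.35 Å for O7-H3 came out 0.10 Å too short. Electronic energies include no zero-point energy, while a hydrogen moves in this step.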